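Propyl member: `CCC[C@H:5]1[CH2:7][C:1](=O)[O:9]1>>CCC[CH:5]=[O:9].O=[C:1]=[CH2:7]`. Cyclopropyl member: `O=[C:1]1[CH2:7][C@@H:5](C2CC2)[O:9]1>>O=[C:1]=[CH2:7].C1CC1[CH:5]=[O:9]`.

The two reactions shown share their class: either one, taken from left to right as drawn, is a [2+2] cycloreversion of a beta-lactone to a ketene and a carbonyl compound.

Common to both reactions: one molecule on the left-hand side, with a four-membered ring of C1, C7, C5 and O9, and two molecules on the right-hand side. C1 and C7 belong to the ketene, C5 and O9 to the aldehyde. Two ring bonds are gone on the right-hand side: C7-C5 breaks and O9-C1 breaks. The other two ring bonds change as well: C7-C1 rises to a double bond, and C5-O9 rises to a double bond. Now the one group that is changed: a propyl group in the propyl member, a cyclopropyl group in the cyclopropyl member. On both sides it sits directly on C5, one of the atoms whose bonds change: on a ring carbon of the lactone on the left-hand side, on the aldehyde carbon on the right-hand side.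

A reaction energy is, for both members, the difference between the separate, relaxed molecules of the two sides, left-hand side subtracted from right-hand side; a difference of 1.0 kcal/mol or less is too close to call; above that, the lower reaction energy is the more negative or less positive one; the four reaction energies are computed at B3LYP-D3(BJ)/def2-SVP for the gas phase; the structures of reactants and products were optimised once, at B3LYP-D3(BJ)/def2-SVP, and their harmonic frequencies come from that level too; the conditions behind a free energy are an ideal gas at 1 atm for each molecule, and 298.15 K; two product molecules have more free motion than the one reactant had, and only the free energy counts that gain of entropy.

In electronic energy, 30.9 kcal/mol is computed as the reaction energy of the propyl member, 28.4 kcal/mol as that of the cyclopropyl member: the cyclopropyl member is lower in reaction energy by 2.5 kcal/mol.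

In free energy the propyl member shows a reaction energy of 13.0 kcal/mol, the cyclopropyl member one of 10.9 kcal/mol; the two differ by 2.1 kcal/mol, with the cyclopropyl member the lower.

On paper, the cyclopropyl member's reaction forwards and the propyl member's backwards add up to an exchange, whose energy is the cyclopropyl member's reaction energy less the propyl member's.

Between electronic energy and free energy the shifts in reaction energy are -17.9 kcal/mol for the propyl member, -17.5 kcal/mol for the cyclopropyl member: the difference goes from -2.5 kcal/mol to -2.1 kcal/mol, a change of 0.4 kcal/mol.

From 138 reactions of this class 170 pairs were formed and counted: a pair's difference changes by a median of 0.6 kcal/mol, against 17.6 kcal/mol for a reaction energy alone, both as sizes; in eight pairs out of ten the change is 1.1 kcal/mol or less; ranking is possible in electronic energy for 136 pairs: in free energy the ranking comes out the same in 124, opposite in none, too close to call in 12; the pairs counted for the class include this pair.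

Looking ahead to the next pair of this class, the difference in electronic energy is kept as the estimate in free energy, with 1.1 kcal/mol either way covering eight cases out of ten; the lower member stays the lower in 124 of 136 pairs that can be ranked; a difference changes by 0.6 kcal/mol in the median, a reaction energy on its own shifts by 17.6 kcal/mol: at least twice as much; the counts compare one setting with the other and give no verdict on the harmonic treatment.

This pair: a change of 0.4 kcal/mol in the difference, within the 1.1 kcal/mol that covers eight pairs in ten; the ranking is the same both times: the cyclopropyl member lies lower in electronic energy and in free energy.

How often such an estimate holds was counted on some computed cases of the class; for further cases it may hold less often.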